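Notes to self. Bonds to make and break in `COC(=O)C[C:4]#[C:8][CH2:1][O:5][S:3]C(C)(C)C>>COC(=O)C[C:4](=[C:8]=[CH2:1])[S@@:3](C(C)(C)C)=[O:5]`: C4-S3 forms and C1-O5 breaks. O5 lets go of the methylene carbon C1 and stays on S3. S3 keeps its tert-butyl group and takes on C4, the alkyne carbon that carries the side chain with the ester group. Along the chain, C8-C1 rises to a double bond, O5-S3 rises to a double bond, and the triple bond C4-C8 is drawn double in the product, which leaves C4, C8 and C1 as an allene. As drawn, from left to right, this step is a [2,3]-sigmatropic rearrangement of a propargylic sulfenate to an allenyl sulfoxide.

At the saddle point the reacting atoms C4, C8, C1, O5 and S3 form a ring of five atoms. The saddle point and the minima on both sides were optimised at B3LYP-D3(BJ)/def2-SVP, and each other level below is a single point on those geometries. Open for me to check: how high is the barrier at each level, what does the step cost or pay from end to end, and how far apart do the levels put these numbers?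

Here the level is B3LYP-D3(BJ)/def2-SVP in the gas phase, energies are told in electronic energy and a barrier is measured from the reactant at its lowest located minimum, save where something else is named. For the climb to the saddle point the calculation has a barrier of 20.4 kcal/mol at B3LYP-D3(BJ)/def2-SVP in the gas phase, in electronic energy, above the reactant at its lowest located minimum. Next comes a barrier of 20.5 kcal/mol at PBE0-D3(BJ)/def2-SVP//B3LYP-D3(BJ)/def2-SVP in the gas phase, in electronic energy, above the reactant at its lowest located minimum. Then there is a barrier of 26.2 kcal/mol at M06-2X/6-31G(d)//B3LYP-D3(BJ)/def2-SVP in the gas phase, in electronic energy, above the reactant at its lowest located minimum. The remaining single point gives a barrier of 23.5 kcal/mol at M06-2X/def2-TZVP//B3LYP-D3(BJ)/def2-SVP in the gas phase, in electronic energy, above the reactant at its lowest located minimum.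

Now the two ends of the step, the sulfenate and the sulfoxide. From reactant to product the calculation has a reaction energy of 0.9 kcal/mol at B3LYP-D3(BJ)/def2-SVP in the gas phase, in electronic energy, between the reactant and the product, each at its lowest located minimum. Next comes a reaction energy of -0.2 kcal/mol at PBE0-D3(BJ)/def2-SVP//B3LYP-D3(BJ)/def2-SVP in the gas phase, in electronic energy, between the reactant and the product, each at its lowest located minimum. Then there is a reaction energy of 4.7 kcal/mol at M06-2X/6-31G(d)//B3LYP-D3(BJ)/def2-SVP in the gas phase, in electronic energy, between the reactant and the product, each at its lowest located minimum. The remaining single point gives a reaction energy of -2.6 kcal/mol at M06-2X/def2-TZVP//B3LYP-D3(BJ)/def2-SVP in the gas phase, in electronic energy, between the reactant and the product, each at its lowest located minimum.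

Back to the climb, with each single point set against the level of the geometry, in the same order as before. With B3LYP-D3(BJ)/def2-SVP as the reference, PBE0-D3(BJ)/def2-SVP//B3LYP-D3(BJ)/def2-SVP moves the barrier, counted from the reactant at its lowest located minimum, by no more than 0.1 kcal/mol, in electronic energy in the gas phase: the two values count as about the same. With B3LYP-D3(BJ)/def2-SVP as the reference, M06-2X/6-31G(d)//B3LYP-D3(BJ)/def2-SVP gives a barrier, counted from the reactant at its lowest located minimum, that is 5.8 kcal/mol higher, in electronic energy in the gas phase. With B3LYP-D3(BJ)/def2-SVP as the reference, M06-2X/def2-TZVP//B3LYP-D3(BJ)/def2-SVP gives a barrier, counted from the reactant at its lowest located minimum, that is 3.1 kcal/mol higher, in electronic energy in the gas phase.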